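Look at what is drawn before anything else. The molecule is `C1CC1[C:4](=[CH2:7])[CH2:1][CH2:2][C:8](C1CC1)=[CH2:9]`, and you can read its skeleton at a glance: two methylene ends, C7 and C9, each doubly bonded to an inner carbon, C4 and C8, and a two-carbon bridge, C1 and C2, between those inner carbons. What sits on the reacting atoms? Each of C4 and C8 carries a cyclopropyl group, a ring of three carbons, and nothing but hydrogen sits on the other four.

Which bonds must change? C7-C9 forms and C1-C2 breaks. C4-C1 rises to a double bond and so does C2-C8, while C7-C4 drops to a single bond and C8-C9 does likewise. Write out the product, `C1CC1[C:4]([CH2:7][CH2:9][C:8](C1CC1)=[CH2:2])=[CH2:1]`, strip the labels, and you have the same molecule you began with. The six reacting atoms form a ring of six atoms at the transition state, and its shape is a chair.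

What would you say with no computer at hand? A forecaster who saw only the structures reasoned that, reactant and product being the same molecule, the transition state should sit midway along the path. It reasoned that the stretching of the bridge bond and the closing of the methylene ends should therefore go on together, and that the path would run in a single stage. On the barrier, the forecaster argued that C4 and C8 would carry developing odd-electron character in the chair. It thought that a cyclopropyl group should stabilise such a neighbouring centre, so that two of them would bring the barrier below that of the unsubstituted diene. The three-membered rings were expected to stay closed.

Now walk the path from the reactant end. Two conventions come along: by bond order is meant the Wiberg bond order in the IAO basis, by charge the IAO charge, and energies are given in electronic energy at B3LYP-D3(BJ)/def2-SVP in the gas phase, unless something else is named, and a barrier is counted from the minimum at the reactant end of the path. Keep your eye on the gap between the methylene ends and on the bridge bond. 2% into the stretch of the path in which the bonds change, the electronic energy at B3LYP-D3(BJ)/def2-SVP in the gas phase stands at 11.7 kcal/mol above the minimum at the reactant end of the path; C7-C9 is 2.60 Å long (bond order 0.06), C1-C2 is 1.58 Å long (0.95).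

Where does the top of the path lie? The transition state comes at 52% of the stretch of the path in which the bonds change. About that position, the blind forecast that the transition state would be central holds: judged by how far the bond changes have come, the transition state is central. How high is it? The calculation finds a barrier in electronic energy above the minimum at the reactant end of the path at B3LYP-D3(BJ)/def2-SVP in the gas phase that comes to 32.4 kcal/mol. A second functional on the same geometry gives a barrier in electronic energy above the minimum at the reactant end of the path at ωB97M-V/def2-TZVP//B3LYP-D3(BJ)/def2-SVP in the gas phase that comes to 37.4 kcal/mol. Set against the height, the blind forecast of 27.0 kcal/mol for the barrier in electronic energy above the minimum at the reactant end of the path at B3LYP-D3(BJ)/def2-SVP in the gas phase was 5.4 kcal/mol too low.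

Do the two bonds keep pace? C7-C9 reaches half of its change at 44% of the stretch of the path in which the bonds change, and C1-C2 reaches half of its change at 61% of that stretch. As for the sequence, the blind forecast that the two bonds would change together along the path does not hold: along the path C1-C2 lags behind C7-C9. The forecast that the path would run in one stage holds: along the path the bonds change in one stage.

Go on to the product end and look at the same two distances once again, now with their roles exchanged in the drawing. 99% into the stretch of the path in which the bonds change, the electronic energy at B3LYP-D3(BJ)/def2-SVP in the gas phase stands at 12.6 kcal/mol above the minimum at the reactant end of the path; C7-C9 is 1.59 Å long (bond order 0.94), C1-C2 is 2.50 Å long (0.08).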